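The forecaster thought at once of a four-membered ring of reacting atoms, and it reasoned that such an arrangement should give poor overlap for a thermal step. What does anyone see in the drawings? The reactants are `C/[CH:8]=[CH:1]\N` and `C[CH:6](C)[OH:3]`, and the product is the one molecule `C[C@@H:8]([C@@H:1](N)[OH:3])[CH:6](C)C`. Between these pictures C6-C8 forms, O3-C1 forms and C6-O3 breaks, while C1-C8 drops to a single bond. The reacting atoms C6, C8, C1 and O3 make up a ring of four.

The forecaster reasoned that the amino group should push electron density toward C8, so that the new carbon-carbon bond could begin while the oxygen was still attached to C6. It thought that the nitrogen lone pair would help to carry positive character at C1, where the oxygen should land. The forecaster argued that the two methyl groups on C6 would support a partial cation there, but it judged that the hydroxyl fragment should be a reluctant leaving group. The forecaster expected a very large barrier on account of the cramped four-centred shape. It pictured the carbon-carbon contact as still long and expected the breaking carbon-oxygen bond to be stretched to a somewhat shorter distance. The forecaster concluded that the changes would run roughly evenly, and that the product's position below the reactants should not shift the transition state from central.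

What has to be known to test this? The distances in the ring come up as the opening question. The calculation gives lengths of 2.38 Å for C6-C8 and 2.24 Å for O3-C1 and 2.27 Å for C6-O3 at the transition state.

Distances alone do not say how much bonding is present, and a definition is needed: by bond order is meant the Wiberg bond order in the IAO basis, by charge the IAO charge, at B3LYP-D3(BJ)/def2-SVP on the data set's geometries. With that in hand, the calculation gives C6-C8 with a bond order of 0.37 at the transition state and C6-O3 with a bond order of 0.35. On the second new bond: the bond order of O3-C1 at the transition state, 0.20, is smaller than that of C6-C8, 0.37. The former double bond appears as C1-C8 with a bond order of 1.43 at the transition state.

How far has each bond come? For the breaking bond, C6-O3 has made 64% of its change in bond order. For the two new bonds, C6-C8 has made 39% of its change in bond order, and O3-C1 has made 22% of its change in bond order. The three changes thus run less evenly than the forecaster expected. On the whole ring: the three forming and breaking bonds have made 41% of their change in bond order on average. The calculation also gives a synchronicity of 0.73 at the transition state.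

Where does the charge sit? The calculation puts a charge of -0.81 e on O3 at the transition state and a charge of 0.08 e on C6. The two alkene carbons carry a charge of 0.10 e on C1 and a charge of -0.22 e on C8.

Now the energies, and with them the question of what kind of energy is meant. The convention is this: unless something else is named, an energy here is an electronic energy at B3LYP-D3/TZVP in the gas phase, and a barrier is counted from the separate reactants, each as the data set optimised it on its own. The energies are the RGD1 data set's own, at B3LYP-D3/TZVP; the set assigned the saddle point to this reaction with a trained classifier and reports no path followed from it at a DFT level; bond orders and charges are ours, at B3LYP-D3(BJ)/def2-SVP on the data set's geometries. How high is the saddle point? The calculation gives a barrier of 79.7 kcal/mol in electronic energy at B3LYP-D3/TZVP in the gas phase (above the separate reactants, each as the data set optimised it on its own). Where does the product lie? The calculation gives a reaction energy in electronic energy at B3LYP-D3/TZVP in the gas phase (between the molecules of the two sides, each as the data set optimised it on its own) that comes to -17.8 kcal/mol. For the way back it gives a 97.5 kcal/mol reverse barrier in electronic energy at B3LYP-D3/TZVP in the gas phase (above the product as the data set optimised it on its own).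

What remains is to go item by item. On the new carbon-carbon bond: the blind forecast of 2.20 Å for C6-C8 at the transition state came out 0.18 Å too short. On the breaking carbon-oxygen bond: the forecast of 2.00 Å for C6-O3 came out 0.27 Å too short. On the look of the saddle point: the blind forecast that the transition state would be central holds: this is a central transition state. On the height: the blind forecast of 65.0 kcal/mol for the barrier in electronic energy at B3LYP-D3/TZVP in the gas phase (above the separate reactants, each as the data set optimised it on its own) came out 14.7 kcal/mol too low.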